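The first thought on seeing this step goes to the oxygen ring in the left-hand molecule: `C=C/C=C/[c:3]1o[cH:1][cH:8][cH:5]1.O=C[C:6](Cl)=[CH2:2]>>C=C/C=C/[C@@:3]12O[C@@H:1]([CH:8]=[CH:5]1)[C@@:6](Cl)(C=O)[CH2:2]2`. The forecaster reasoned that this ring should act as the diene.

The step drawn here, read from left to right, is a Diels-Alder reaction.

Partner A is `C=C/C=C/[c:3]1[cH:5][cH:8][cH:1]o1`, which bears C1, C3, C5 and C8, and partner B is `[CH2:2]=[C:6](Cl)C=O`, which bears C2 and C6.

The ring of partner A has five atoms, and its oxygen sits between C3 and C1. C3 also carries a four-carbon chain with two double bonds. In partner B, C6 carries the chlorine and the formyl group, while C2 is a bare methylene end. Two bonds form, C3-C2 and C1-C6, and the oxygen ends up as a bridge. C2-C6 drops to a single bond, as do C3-C5 and C8-C1, while C5-C8 rises to a double bond.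

The forecaster reasoned that the ring of partner A would be a poor diene. That should push the barrier up. It expected the formyl group and the chlorine to make partner B a strongly activated partner. The chain on C3 should raise the filled orbital of partner A. That should leave a moderate electronic gap. The forecaster concluded with one figure for the barrier, counted from the separated molecules.

The two new bonds were expected to be very uneven. The forecaster reasoned that C2 should be the electrophilic site. It thought C3 would be the nucleophilic end of the diene (probably a mistake, as that end is more likely the unsubstituted C1), and that C1-C6 would trail. The forecaster argued that C6 would be hindered by its chlorine and its formyl group. C3-C2 should then be the shorter partial bond, and C1-C6 should be the longer one.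

The forecaster pictured the ring keeping part of its stabilisation at the saddle point. One bond should be well on there, and the other should have barely begun. The forecaster concluded that the transition state would be early.

Now the calculation. The setting, unless another is named: electronic energy, ωB97X-D/def2-TZVP//B3LYP-D3(BJ)/def2-SVP, the gas phase, with a barrier measured from the separated molecules.

Where does the energy go? Partner A needs 25.0 kcal/mol of electronic energy to distort partner A into its transition-state shape at B3LYP-D3(BJ)/def2-SVP in the gas phase. Partner B needs 17.2 kcal/mol of electronic energy to distort partner B into its transition-state shape at B3LYP-D3(BJ)/def2-SVP in the gas phase. The two then meet with an electronic interaction energy of -25.0 kcal/mol between the two distorted partners at the transition state at B3LYP-D3(BJ)/def2-SVP in the gas phase. The 25.0 kcal/mol of electronic energy to distort partner A, the 17.2 kcal/mol of electronic energy to distort partner B and the electronic interaction energy of -25.0 kcal/mol between them add up to the barrier of 17.2 kcal/mol in electronic energy above the separated molecules at B3LYP-D3(BJ)/def2-SVP in the gas phase.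

For the setting named above, the climb comes out as a 21.6 kcal/mol barrier at ωB97X-D/def2-TZVP//B3LYP-D3(BJ)/def2-SVP in the gas phase, in electronic energy, above the separated molecules. The blind forecast of 17.0 kcal/mol for the barrier in electronic energy above the separated molecules at ωB97X-D/def2-TZVP//B3LYP-D3(BJ)/def2-SVP in the gas phase proved 4.6 kcal/mol too low.

Across the whole step, the calculation has a -4.4 kcal/mol reaction energy at ωB97X-D/def2-TZVP//B3LYP-D3(BJ)/def2-SVP in the gas phase, in electronic energy, between the separate, relaxed molecules of the two sides.

Next comes the geometry of the saddle point. The optimised structure is endo, with the formyl group s-cis to the reacting double bond of partner B, and with the reacting atoms in a ring of six atoms. The bond joining the methylene end to the ring comes out with C3-C2 measuring 1.87 Å at the transition state. The forecast of 2.15 Å for C3-C2 proved 0.28 Å too long.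

The bond at the chlorine-bearing carbon appears in the same structure with C1-C6 measuring 2.34 Å. The forecast of 2.65 Å for C1-C6 proved 0.31 Å too long.

At the far end of the path, the adduct has C3-C2 measuring 1.58 Å at the product end of the path and C1-C6 measuring 1.58 Å.

Bond orders give a second view of the same structure. Bond orders are Wiberg bond orders in the IAO basis and charges are IAO charges, at B3LYP-D3(BJ)/def2-SVP. The new bonds show a C3-C2 bond order of 0.59 at the transition state and a C1-C6 bond order of 0.30. The old alkene bond of partner B shows a C2-C6 bond order of 1.28. Around the ring, the calculation has a C5-C8 bond order of 1.60, a C3-C5 bond order of 1.15 and a C8-C1 bond order of 1.29.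

Charge also moves between the molecules. Partner A has given up 0.24 e of charge at the transition state, and partner B has taken up 0.24 e of charge at the transition state.

As for the sequence, along the path C1-C6 lags behind C3-C2. The path has a single stage.

How far along is the saddle point? C3-C2 stands at 63% of its change in bond order at the transition state, and C1-C6 stands at 33% of its change in bond order. The two forming bonds have made 48% of their change in bond order on average, and the structure has a synchronicity of 0.68 at the transition state. The blind forecast that the transition state would be early does not hold: the saddle point is central.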